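Which bonds are new on the product side of `COC(=O)[C:4]#[N+:3][O-:8].FC(F)(F)Oc1ccc([C:1]#[N:7])cc1>>COC(=O)[c:4]1[n:3][o:8][c:1](-c2ccc(OC(F)(F)F)cc2)[n:7]1`, and between which labelled atoms do they stand?

C4 of the nitrile oxide `COC(=O)[C:4]#[N+:3][O-:8]` carries a methyl ester group through its carbonyl carbon, and its other neighbour is N3, which in turn holds O8. As drawn, N3 bears a formal positive charge and O8 a formal negative charge. C1 of `N#Cc1ccc(OC(F)(F)F)cc1` is the carbon of the cyano group; it is attached to a benzene ring, and a trifluoromethoxy group stands para to it on that ring. As drawn, from left to right, this step is a 1,3-dipolar cycloaddition of a nitrile oxide to a cyano group.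

The left side holds two separate molecules, and the right side holds one, `COC(=O)[c:4]1[n:3][o:8][c:1](-c2ccc(OC(F)(F)F)cc2)[n:7]1`, with a five-membered ring of two carbons, two nitrogens and one oxygen. Two bonds are new. C4-N7 forms, joining the carbon of the nitrile oxide to the nitrogen of the cyano group. O8-C1 forms, joining the oxygen of the nitrile oxide to the carbon of the cyano group. No pair of atoms bonded on the left comes apart on the right. C4-N3 and N7-C1 are triple bonds on the left and ring bonds on the right. In the ring, N7 stands between C4 and C1, and N3 stands between C4 and O8. O8 and N7 each have one neighbour on the left and two on the right; C4 and C1 each have two on the left and three on the right. The formal charges on N3 and O8 are absent from the product as drawn.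

Electronic energies in the gas phase are used throughout; the two levels differ in how the energy is computed, not in the structures: the geometries are those of B3LYP-D3(BJ)/def2-SVP; each reaction energy is taken between the separate, relaxed molecules of the two sides. For this step the calculation gives a reaction energy of -56.4 kcal/mol at B3LYP-D3(BJ)/def2-SVP and of -61.3 kcal/mol at ωB97M-V/def2-TZVP, a shift of -4.9 kcal/mol. For this class (67 counted steps), the shift has a median of -4.7 kcal/mol, eight of ten from -5.3 kcal/mol to -3.6 kcal/mol; among those counted, this step lies inside that span. With a further step of this class in hand, take 4.7 kcal/mol off its reaction energy at B3LYP-D3(BJ)/def2-SVP to estimate the one at ωB97M-V/def2-TZVP, give or take 1.1 kcal/mol, as far as that span reaches from the median; the margin is on the shift between the two levels alone, not on how accurate either level is. Worked on this step, -56.4 kcal/mol less 4.7 kcal/mol makes -61.1 kcal/mol; the value computed at ωB97M-V/def2-TZVP is -61.3 kcal/mol, a gap of 0.2 kcal/mol, inside the margin; taken over unchanged, the value at B3LYP-D3(BJ)/def2-SVP would lie 4.9 kcal/mol from the one at ωB97M-V/def2-TZVP.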